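The bonds to be made and broken can all be read from the labelled reaction: `COC[C:6]1=[C:3](C)[N:4](C)[C:7](=[O:9])[C:8]1=O>>COC[C:6](/[C:3](C)=[N:4]/C)=[C:8]=O.[C-:7]#[O+:9]`. As drawn, from left to right, this step is a loss of carbon monoxide from a pyrrole-2,3-dione to an imidoylketene.

Start with what has to break, since that is what I look for in any drawn step. N4-C7 breaks and C7-C8 breaks, and both of these bonds end at C7. The step makes no new connection between two atoms. What it does is change the order of four bonds that are already there: N4-C3, C7-O9, C8-C6 and C6-C3.

Now the reactant, `COC[C:6]1=[C:3](C)[N:4](C)[C:7](=[O:9])[C:8]1=O`, atom by atom. It is a ring of five atoms: C6, C3, N4, C7 and C8. C7 is a carbonyl carbon, double-bonded to O9, and it stands between N4 and C8, which makes N4-C7 the amide bond of the ring. C8 is a second carbonyl carbon right next to it, and its oxygen carries no label and stays on C8 throughout. C6 and C3 share the double bond of the ring.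

The groups are easy to place. C6 carries a methoxymethyl group, C3 carries a methyl group, and N4 carries a methyl group too. C7 and C8 carry nothing beyond their oxygens, which puts the two carbonyl groups side by side, with the methoxymethyl group on the ring carbon next to C8 and the methyl group on N4 next to C7.

Then the bookkeeping on the way to the products. N4-C3 rises to a double bond, and this gives an imine with a methyl group on each of its two atoms. C6-C3 drops to a single bond. C8-C6 rises to a double bond, and C8 with its oxygen becomes the ketene end of the molecule, on a C6 that still holds its methoxymethyl group. C7 departs with O9, and their double bond ends as the triple bond of carbon monoxide, `[C-]#[O+]`. The other product, `C/[N:4]=[C:3](\C)[C:6](=[C:8]=O)COC`, is an open chain that runs from the methyl group on N4 through C3 and C6 to C8 and its oxygen.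

Counted from the minimum at the reactant end of the path, the energies are electronic, at B3LYP-D3(BJ)/def2-SVP in the gas phase; how far a bond has come is measured by the share made of its change in Wiberg bond order from end to end of the path. The step has a barrier of 48.5 kcal/mol and a reaction energy of +40.0 kcal/mol. The saddle point in numbers: N4-C7 2.11 Å (bond order 0.31) and C7-C8 2.37 Å (bond order 0.19). The 182 steps of its class, computed alike, have a median of 74% for how far the two breaking bonds have come at the saddle point, and eight of ten lie between 71% and 77%; here it is 76% on the mean: this step lies at the upper edge of that span, within a point of its end. Halved at the median of their reaction energies, +37.8 kcal/mol, these steps show a median of 73% at the saddle points of the less uphill half and of 75% in the other half: in this class the bonds have come less far at the saddle points of the less uphill steps; this step is of the more uphill half. Three classes, computed alike and ordered by their median reaction energies, each with that median and, behind it, the median of how far the bonds have come at its saddle points: 222 steps of the kind a Curtius rearrangement: -47.6 kcal/mol, 34%; 57 steps of the kind a 1,3-dipolar cycloaddition of a nitrone to a nitrile: -16.6 kcal/mol, 40%; this step's own class, 182 steps: +37.8 kcal/mol, 74%. In this step's class the bonds have come within 3 points of the class's median in eight of ten or more of the steps: so much to allow for on a next step of the class; less far the less uphill that next step is. B3LYP-D3(BJ)/def2-SVP puts this step's reaction energy too high: on the same geometries ωB97M-V/def2-TZVP gives +31.2 kcal/mol. At ωB97M-V/def2-TZVP the median reaction energy for this step's class would be about +29 kcal/mol in place of +37.8 kcal/mol. At ωB97M-V/def2-TZVP the median reaction energy for the Curtius rearrangement would be about -56 kcal/mol in place of -47.6 kcal/mol.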